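I start with what is drawn. The first reactant is `C=CC[N+:5](=[CH2:6])[O-:4]`. N5 carries a formal positive charge, O4 a formal negative one, and C6 is a terminal methylene end joined to N5 by a double bond. An allyl group sits on N5. The second reactant is `COC[CH:8]=[CH2:2]`. C2 is its terminal methylene end. C8 bears the methoxymethyl group. In the product `C=CC[N:5]1[CH2:6][CH2:2][C@H:8](COC)[O:4]1` I find a new ring of five atoms. C6-C2 forms. O4-C8 forms. C6-N5 drops to a single bond, and C2-C8 drops to a single bond as well. The oxygen ends up on the substituted carbon C8. The transition state is endo, and its reacting atoms form a ring of five atoms.

Now my questions. How high is the barrier? Which kind of energy do I mean by that word? From where do I count?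

I fix a convention: unless something else is named, an energy here is an electronic energy at ωB97M-V/def2-TZVP on geometries from B3LYP-D3(BJ)/def2-SVP in the gas phase, and a barrier is counted from the separated molecules. With that settled, the calculation finds a barrier in electronic energy above the separated molecules at ωB97M-V/def2-TZVP//B3LYP-D3(BJ)/def2-SVP in the gas phase that comes to 12.5 kcal/mol.

Next I walk through the kinds of energy. Zero-point energy is the vibrational energy that a molecule keeps even in its lowest vibrational state. With it included I get a barrier in electronic energy with zero-point energy above the separated molecules at ωB97M-V/def2-TZVP//B3LYP-D3(BJ)/def2-SVP in the gas phase that comes to 14.2 kcal/mol. The enthalpy comes next, as a barrier in enthalpy above the separated molecules at ωB97M-V/def2-TZVP//B3LYP-D3(BJ)/def2-SVP in the gas phase that comes to 13.6 kcal/mol. Then the free energy, where the same saddle point shows a barrier in free energy (harmonic, 1 atm) above the separated molecules at ωB97M-V/def2-TZVP//B3LYP-D3(BJ)/def2-SVP in the gas phase that comes to 26.7 kcal/mol. I check the size of that step on the geometry level: going from electronic energy to free energy (harmonic, 1 atm) at B3LYP-D3(BJ)/def2-SVP in the gas phase raises the barrier, counted from the separated molecules, by 14.2 kcal/mol. How are the low modes treated? With the other treatment the computed value is a barrier in free energy (low modes after Grimme, 1 atm) above the separated molecules at ωB97M-V/def2-TZVP//B3LYP-D3(BJ)/def2-SVP in the gas phase that comes to 27.5 kcal/mol. Which standard state? Keeping that treatment and changing the standard state, I arrive at a barrier in free energy (low modes after Grimme, 1 M) above the separated molecules at ωB97M-V/def2-TZVP//B3LYP-D3(BJ)/def2-SVP in the gas phase that comes to 25.6 kcal/mol.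

Now the starting point of the count. The two partners can form a complex, and that complex is a zero of its own. Counting from it, I have a barrier in electronic energy above the complex of the two partners at ωB97M-V/def2-TZVP//B3LYP-D3(BJ)/def2-SVP in the gas phase that comes to 15.8 kcal/mol. In free energy, the same zero yields a barrier in free energy (harmonic, 1 atm) above the complex of the two partners at ωB97M-V/def2-TZVP//B3LYP-D3(BJ)/def2-SVP in the gas phase that comes to 19.5 kcal/mol. How far apart do the two zeros lie on the geometry level? There, counted from the complex of the two partners the barrier in electronic energy at B3LYP-D3(BJ)/def2-SVP in the gas phase is 5.1 kcal/mol higher than counted from the separated molecules. The depth of the complex is no sharp number here: in a double-zeta basis close partners borrow each other's basis functions, and that lowers both the complex and the transition state by a few kcal/mol against the separated molecules.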